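`C(C)([N:5](C(C)C)CC(=O)Nn1c(nnc1S)-c1ccc(OC)cc1)C.C=C[CH2:7][Br:2]`

Bonds to track: N5-C7 and C7-Br2, in `C(C)([N:5](C(C)C)CC(=O)Nn1c(nnc1S)-c1ccc(OC)cc1)C.C=C[CH2:7][Br:2]>>[N+:5](CC(Nn1c(nnc1S)-c1ccc(OC)cc1)=O)(C(C)C)(C(C)C)[CH2:7]C=C.[Br-:2]`. N5-C7 forms and C7-Br2 breaks. N5 is the tertiary amine nitrogen of the substrate. It carries two isopropyl groups and a methylene joined to an amide carbonyl, and the amide nitrogen sits on a ring nitrogen of a triazole that also bears a thiol group and a methoxyphenyl group. C7 is the methylene of the allyl bromide, bonded to the vinyl group and to Br2. In the product N5 has four carbon neighbours and a positive formal charge, and Br2 stands alone as bromide.

As drawn, the step is a substitution of halide by a tertiary amine.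

Open questions for these notes: how high is the saddle point, and which number counts as the barrier once the kind of energy and the zero change?

For an energy I need the convention: gas-phase electronic energy is meant, measured from the isolated molecules, unless noted. Behind both geometries and energies stands OrbMol v2 (a neural network potential). For this saddle point the computation gives a barrier of 28.7 kcal/mol in electronic energy above the isolated molecules. The path started from one initial conformer.

Bare electronic energy is the base entry, and the next kind in my notes is free energy. The treatment of low modes after Grimme places each vibration's entropy between that of a harmonic oscillator and that of a free rotor, the softer the vibration the closer to the rotor, while zero-point energy and enthalpy stay harmonic. The same saddle point now carries a barrier of 46.5 kcal/mol in free energy (298 K, 1 atm, low modes after Grimme) above the isolated molecules. Between the two kinds, in free energy, the barrier counted from the separated molecules lies 17.8 kcal/mol above its value in electronic energy.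

That leaves the zero. With two partners there are two options: the molecules apart, or the minimum that holds both the substrate and the allyl bromide. Taking the second option, the saddle point has a barrier of 37.4 kcal/mol in electronic energy above the complex of both partners. Setting the two zeros side by side, the electronic barrier is 8.7 kcal/mol higher from the partners' complex than from the isolated molecules. The free-energy entry for this zero is a barrier of 41.1 kcal/mol in free energy above the two partners' complex. The potential imitates ωB97M-V/def2-TZVPD.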